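Here is today's case, so take a good look at it: `CCC(=O)[C@@H:2]1[CH2:5][C:4](c2ccccc2)=[N:9]1>>CCC(=O)/[CH:2]=[N:9]/[C:4](c1ccccc1)=[CH2:5]`. What sits on the reacting atoms? C2 carries one hydrogen and the propanoyl group, whose carbonyl carbon is bonded directly to C2. C4 carries the phenyl ring. C5 is a methylene carbon with two hydrogens and no other group. N9 carries no substituent at all. How are these atoms linked on the left? C2 is bonded to C5 and to N9, C5 is bonded to C4, and C4 is joined to N9 by a double bond, so you are looking at a ring of four atoms with one nitrogen in it. C2 is also a stereocentre as drawn. Neither structure bears a formal charge.

What must happen to get from left to right? C5-C2 breaks, and the ring opens into a chain. You can count the remaining changes off the drawing. C5-C4 rises to a double bond. N9-C2 rises to a double bond. C4-N9 drops to a single bond. One bond breaks and none forms, so every change beyond the break is a shift of bond order along the chain. On the right, you can walk along that chain from C2 through N9 and C4 to C5, with a double bond at each end and the nitrogen inside. The propanoyl group stays on C2, right beside the new carbon-nitrogen double bond. The phenyl ring stays on C4, right beside the new carbon-carbon double bond, and C5 has become a methylene end. C2 is no stereocentre on the right. At the saddle point between the two structures, the propanoyl carbonyl group is s-trans to the forming N9-C2 double bond.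

So how high is the pass for this ring opening? No structure was relaxed in a solvent: each number there rests on single points at the gas-phase geometries and is set against the gas phase; energies are electronic, at B3LYP-D3(BJ)/def2-SVP, the barrier counted from the minimum at the reactant end of the path; 0.5 kcal/mol or less counts as about the same. For the break of C5-C2, the calculation finds a barrier of 31.4 kcal/mol in the gas phase. In acetonitrile the conductor-like model raises the barrier by 0.7 kcal/mol and SMD raises it by 1.4 kcal/mol. In toluene the conductor-like model raises the barrier by 0.4 kcal/mol and SMD raises it by 0.9 kcal/mol: the first counts as about the same as in the gas phase. Acetonitrile and toluene leave the barrier about where the other does, 0.3 kcal/mol apart, both in the conductor-like model. By charge is meant the IAO charge. The labelled atoms are C2, C5, C4 and N9, the atoms of the ring as drawn on the left, and the bonds that change at them are C5-C2, which breaks, C5-C4 and N9-C2, which rise to double bonds, and C4-N9, which drops to a single bond. At the transition state the labelled atoms bear about as much charge, signs aside, as at the reactant end of the path. Of every 100 steps computed alike whose labelled atoms bear about as much charge, signs aside, at the transition state, acetonitrile in the conductor-like model lowers the barrier in 46, leaves it about the same in 36 and raises it in 18: this step is one of the 18 with the higher barrier; in SMD acetonitrile raises this step's barrier.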